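`[H]/N=[CH:6]/[NH:3][C:1](N)=[O:5]`

A: Four atoms make up the ring in which the bonds change at the saddle point: C1, N3, C6 and O5. The starting molecule is `[H]/N=[CH:6]/[NH:3][C:1](N)=[O:5]`. C6, the carbon of the imine group, hangs on N3, and N3 is bonded to the carbonyl carbon C1, which bears O5.

B: And the product?

A: `[H]/N=[CH:6]/[O:5][C+:1](N)[NH-:3]`. C6 has moved from nitrogen to oxygen. The new bond O5-C6 forms, and N3-C6 breaks. C1-O5 drops to a single bond. As drawn, C1 ends with a positive formal charge and N3 with a negative one.

B: Where do the geometries come from?

A: The saddle point and the minima on both sides were optimised at B3LYP-D3(BJ)/def2-SVP. Every other level is a single point on those structures.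

B: Then my questions are these. How high is the barrier at the geometry's own level? What do the other levels give for it? And how is an energy to be read in this talk?

A: The convention comes before anything else: unless something else is named, an energy here is an electronic energy at B3LYP-D3(BJ)/def2-SVP in the gas phase, and a barrier is counted from the minimum at the reactant end of the path.

B: Good. Now the barriers, one level after another.

A: For this migration of C6, with the saddle point and the minima on both sides kept as optimised at B3LYP-D3(BJ)/def2-SVP, the barrier in electronic energy above the minimum at the reactant end of the path in the gas phase comes to 63.2 kcal/mol at B3LYP-D3(BJ)/def2-SVP, 62.9 kcal/mol at B3LYP/def2-SVP, 62.2 kcal/mol at M06-2X/def2-TZVP and 60.6 kcal/mol at ωB97M-V/def2-TZVP.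

B: And the energy of the product side?

A: At the geometry's own level the step has a 26.4 kcal/mol reaction energy in electronic energy between the minima at the two ends of the path at B3LYP-D3(BJ)/def2-SVP in the gas phase. The next level gives a 26.2 kcal/mol reaction energy in electronic energy between the minima at the two ends of the path at B3LYP/def2-SVP//B3LYP-D3(BJ)/def2-SVP in the gas phase. Then comes a 23.1 kcal/mol reaction energy in electronic energy between the minima at the two ends of the path at M06-2X/def2-TZVP//B3LYP-D3(BJ)/def2-SVP in the gas phase. The remaining one gives a 23.8 kcal/mol reaction energy in electronic energy between the minima at the two ends of the path at ωB97M-V/def2-TZVP//B3LYP-D3(BJ)/def2-SVP in the gas phase.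

B: Now the shifts of the barrier against the geometry's own level, in the same order of levels.

A: To begin, set against B3LYP-D3(BJ)/def2-SVP, B3LYP/def2-SVP//B3LYP-D3(BJ)/def2-SVP moves the barrier, counted from the minimum at the reactant end of the path, by 0.3 kcal/mol, which counts as about the same, both in electronic energy in the gas phase.

B: And at the other end of the list?

A: There, set against B3LYP-D3(BJ)/def2-SVP, ωB97M-V/def2-TZVP//B3LYP-D3(BJ)/def2-SVP lowers the barrier, counted from the minimum at the reactant end of the path, by 2.6 kcal/mol, both in electronic energy in the gas phase.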